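How high is the barrier of this step, and what margin do I keep for a further step of its class?

Start with the groups on the reacting atoms in the drawing: `C/[N+:5]([CH2-:6])=[CH:8]\C#N.CN(C)[CH:9]=[CH2:7]>>CN(C)[C@@H:9]1[CH2:6][N:5](C)[C@H:8](C#N)[CH2:7]1`.

The step drawn here, read from left to right, is a 1,3-dipolar cycloaddition of an azomethine ylide to an alkene.

In the ylide, N5 carries a methyl group and the formal positive charge. Its neighbour C6 is a methylene end with the formal negative charge. Its other neighbour, C8, is joined to it by a double bond and bears one hydrogen and the cyano group. The alkene has two carbons: C9 bears one hydrogen and the dimethylamino group, and C7 is an unsubstituted methylene end.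

Two bonds form. C8-C7 joins the carbon with the cyano group to the methylene end of the alkene, and C6-C9 joins the methylene end of the ylide to the carbon with the dimethylamino group. C7-C9 and N5-C8 each drop to a single bond. What is new in the product is a neutral five-membered ring through N5, C6, C9, C7 and C8: C8 and C9 each bear one hydrogen and their group, C6 and C7 are ring methylenes, and no formal charge remains.

In this class two molecules meet at the saddle point; level, geometries and harmonic frequencies: B3LYP-D3(BJ)/def2-SVP, gas phase; both barriers count from the separated molecules. No vibration is ever at rest; what all of them keep at absolute zero is the zero-point energy, and its change enters the barrier. A correction of +1.7 kcal/mol leads from this step's barrier of 4.7 kcal/mol in electronic energy to 6.4 kcal/mol with zero-point energy. 62 of this class's steps give a median correction of +1.6 kcal/mol; their middle four fifths span +1.2 kcal/mol to +1.8 kcal/mol; the step told here lies inside that range. To estimate a further step of this class, add 1.6 kcal/mol to its electronic barrier and expect to be within 0.4 kcal/mol, as for at least four in five counted steps. On this step the rule predicts 6.3 kcal/mol, the calculation finds 6.4 kcal/mol, 0.1 kcal/mol away, inside the margin.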